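Let us put it on the board. In `O=[C:1]1[CH2:4][CH:9]=[C:3](c2ccccc2Cl)[CH2:6][O:8]1` two bonds have to break, C4-C1 and C6-O8, and no new bond forms between atoms that start apart. The ring as drawn has six members, C1, C4, C9, C3, C6 and O8, and the chlorophenyl group stands on C3. Four bonds change their order in the same step: C4-C9 rises to a double bond, C3-C6 rises to a double bond, C9-C3 drops to a single bond, and O8-C1 rises to a double bond. What leaves is `O=C=O`, and what stays behind is the diene `C=CC(=C)c1ccccc1Cl`.

The saddle point and the minima on both sides are optimised at B3LYP-D3(BJ)/def2-SVP in gas phase, and every other level we discuss is a single point on those geometries. We have two questions for the board. How high is this saddle point, and how far does that number differ from level to level? And what happens to the reaction energy across the same levels?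

Barriers are counted from the reactant at its lowest located minimum; unless something else is named they are given in electronic energy, in the gas phase, at B3LYP-D3(BJ)/def2-SVP. For our saddle point the calculation gives a barrier of 41.0 kcal/mol in electronic energy above the reactant at its lowest located minimum at B3LYP-D3(BJ)/def2-SVP in the gas phase. For the whole step we write down a 3.4 kcal/mol reaction energy in electronic energy between the separate, relaxed molecules of the two sides at B3LYP-D3(BJ)/def2-SVP in the gas phase.

Now we work down the board, one entry after another. What does the saddle point cost in the next entry? Our second entry is a barrier of 40.4 kcal/mol in electronic energy above the reactant at its lowest located minimum at B3LYP/6-31G(d)//B3LYP-D3(BJ)/def2-SVP in the gas phase. Across the whole step the computed figure is a 0.8 kcal/mol reaction energy in electronic energy between the separate, relaxed molecules of the two sides at B3LYP/6-31G(d)//B3LYP-D3(BJ)/def2-SVP in the gas phase. Going from B3LYP-D3(BJ)/def2-SVP to B3LYP/6-31G(d)//B3LYP-D3(BJ)/def2-SVP, in electronic energy in the gas phase, moves the barrier, counted from the reactant at its lowest located minimum, by 0.5 kcal/mol, which counts as about the same.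

Next on the board is M06-2X/def2-TZVP, on the same structures. Here the saddle point carries a barrier of 47.6 kcal/mol in electronic energy above the reactant at its lowest located minimum at M06-2X/def2-TZVP//B3LYP-D3(BJ)/def2-SVP in the gas phase. Beside it we note a 2.6 kcal/mol reaction energy in electronic energy between the separate, relaxed molecules of the two sides at M06-2X/def2-TZVP//B3LYP-D3(BJ)/def2-SVP in the gas phase. How far does this stand from our starting entry? Going from B3LYP-D3(BJ)/def2-SVP to M06-2X/def2-TZVP//B3LYP-D3(BJ)/def2-SVP, in electronic energy in the gas phase, raises the barrier, counted from the reactant at its lowest located minimum, by 6.6 kcal/mol.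

Then comes ωB97X-D/def2-SVP. The calculation assigns the saddle point a barrier of 48.2 kcal/mol in electronic energy above the reactant at its lowest located minimum at ωB97X-D/def2-SVP//B3LYP-D3(BJ)/def2-SVP in the gas phase. For the two sides of the step we have a 6.7 kcal/mol reaction energy in electronic energy between the separate, relaxed molecules of the two sides at ωB97X-D/def2-SVP//B3LYP-D3(BJ)/def2-SVP in the gas phase. Going from B3LYP-D3(BJ)/def2-SVP to ωB97X-D/def2-SVP//B3LYP-D3(BJ)/def2-SVP, in electronic energy in the gas phase, raises the barrier, counted from the reactant at its lowest located minimum, by 7.3 kcal/mol.

One entry remains on the board. What do we write for the saddle point this time? The entry is a barrier of 45.1 kcal/mol in electronic energy above the reactant at its lowest located minimum at ωB97X-D/def2-TZVP//B3LYP-D3(BJ)/def2-SVP in the gas phase. The reaction energy column takes a 0.3 kcal/mol reaction energy in electronic energy between the separate, relaxed molecules of the two sides at ωB97X-D/def2-TZVP//B3LYP-D3(BJ)/def2-SVP in the gas phase. Going from B3LYP-D3(BJ)/def2-SVP to ωB97X-D/def2-TZVP//B3LYP-D3(BJ)/def2-SVP, in electronic energy in the gas phase, raises the barrier, counted from the reactant at its lowest located minimum, by 4.1 kcal/mol.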